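Which bonds have to be made and which broken, and between which labelled atoms, can be read from the step as drawn: `COC[C:5]#[N+:1][N-:2]/[C:9](OC)=[N:3]/C>>COC[c:5]1[n:3](C)[c:9](OC)[n:2][n:1]1`. The step drawn here, read from left to right, is a ring closure of an N-imidoyl nitrile imine to a 4H-1,2,4-triazole.

One bond has to be made: C5-N3 is new on the product side. No pair of atoms bonded on the left side comes apart. The reactant is a single open chain, and the labelled atoms run along it from C5 through N1, N2 and C9 to N3. The two ends of that run are the atoms that meet. At one end, C5 is triply bonded to N1, which carries a formal positive charge, and N2 carries a formal negative charge. At the other end, C9 is singly bonded to N2 and doubly bonded to N3.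

The product is a single molecule as well, a five-membered ring of three nitrogen atoms and two carbon atoms, and it bears no formal charge. In a Kekulé drawing of this ring, C5-N1 is a double bond, N2-C9 rises to a double bond, and C9-N3 drops to a single bond.

C5, the carbon end of the new bond, bears a methoxymethyl group. N3, its nitrogen end, bears a methyl group. C9 bears a methoxy group.

Throughout this class one molecule becomes another; the level is B3LYP-D3(BJ)/def2-SVP in the gas phase, for geometries and harmonic frequencies too; for both reaction energies the reactant side's energy is taken off the product side's: a difference between the reactant and the product, each at its lowest located minimum. In electronic energy the reaction energy is -53.4 kcal/mol, with zero-point energy -51.1 kcal/mol: this step's correction comes to +2.3 kcal/mol. With the count of molecules unchanged no vibration is won from free motion or lost to it; each vibration holds zero-point energy even at absolute zero, and the correction comes from how stiff the vibrations are on either side. Whatever the class, over 17,607 computed steps in which one molecule becomes another, the largest with 26 non-hydrogen atoms, the median correction is 0.0 kcal/mol, four in five from -0.9 kcal/mol to +1.9 kcal/mol; so the rule by the count of molecules reads, for a step of no known class: its electronic reaction energy unchanged, with 1.9 kcal/mol as the margin. For the 65 steps counted in this class alone the correction has a median of +2.4 kcal/mol and spans +2.1 kcal/mol to +2.7 kcal/mol in four cases of five; this step's own correction lies inside that range. For a further step of the class: add 2.4 kcal/mol to its electronic reaction energy to obtain the one with zero-point energy; margin 0.3 kcal/mol, that range's farthest reach from its median, which covers at least four in five of the counted steps; the margins told here describe the correction's spread, not the reaction energy's accuracy. Here the rule by the count of molecules leaves -53.4 kcal/mol as it stands, and the calculation gives -51.1 kcal/mol: a gap of 2.3 kcal/mol, outside that rule's margin of 1.9 kcal/mol. With the class's median instead, -53.4 kcal/mol plus 2.4 kcal/mol makes -51.0 kcal/mol, 0.1 kcal/mol away from the computed -51.1 kcal/mol, inside the class's margin of 0.3 kcal/mol; on this step the class's rule is the closer of the two. For steps of this kind the more reliable ωB97M-V/def2-TZVP puts the electronic reaction energy about 8 kcal/mol lower than B3LYP-D3(BJ)/def2-SVP does, which would make it about -61 kcal/mol for this step.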